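What bonds have to change in the step `O=c1o[cH:7][cH:2][cH:9][cH:5]1.CC(=O)O[CH:1]=[CH2:8]>>CC(=O)O[C@@H:1]1[C@@H:7]2OC(=O)[C@@H:5]([CH:9]=[CH:2]2)[CH2:8]1`, and how high is its barrier?

C5-C8 and C7-C1 form, two new carbon-carbon bonds; C5-C9, C2-C7 and C8-C1 each drop to a single bond, and C9-C2 rises to a double bond. The step drawn here, read from left to right, is a Diels-Alder reaction of a 2-pyrone with an alkene.

The pyrone is a six-membered ring of five carbons and one oxygen. Its ring oxygen links the lactone carbonyl carbon to C7, and the chain C7, C2, C9, C5 closes the ring at that same carbonyl carbon. As drawn, C7 bears a hydrogen and the ring oxygen, C5 bears a hydrogen and the carbonyl carbon, and C2 and C9 bear one hydrogen each. The alkene is vinyl acetate: C1 bears a hydrogen and the acetoxy group, and C8 is a methylene end with two hydrogens.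

The product is a bicyclic lactone. Its new six-membered carbocycle runs through C1, C7, C2, C9, C5 and C8, and the lactone bridges C7 and C5. C1, C7 and C5 are now stereocentres, and C8 is a ring methylene.

In this class two molecules meet at the saddle point; its barriers here are measured from the separated molecules, at B3LYP-D3(BJ)/def2-SVP, on that level's own geometries and harmonic frequencies, each gas ideal at 1 atm, 298.15 K. From electronic to Gibbs free energy a barrier adds three changes: zero-point energy, thermal enthalpy, and entropy times minus the temperature. For this step the calculation gives 17.0 kcal/mol in electronic energy and 32.2 kcal/mol in free energy: its correction is +15.2 kcal/mol. At the saddle point the two partners travel and tumble as one body; the free motion that is lost shows in the entropy term, +14.5 kcal/mol by itself. +15.5 kcal/mol is the median correction over 180 of the class's steps, and +14.8 kcal/mol to +16.3 kcal/mol holds four in five of them; the step told here lies inside that range. With only the electronic barrier of a further step in hand: add 15.5 kcal/mol, keep 0.8 kcal/mol as margin; at least four of five counted steps lay inside. This step's own sum, 32.5 kcal/mol, misses the computed 32.2 kcal/mol by 0.3 kcal/mol: inside the margin.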